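`CC(C)/[CH:2]=[S+:8]/[O-:6].C1CC1[CH:3]=[CH2:5]>>CC(C)[C@@H:2]1[S:8][O:6][CH2:5][C@H:3]1C1CC1`

`CC(C)/[CH:2]=[S+:8]/[O-:6].Clc1cccc([CH:3]=[CH2:5])c1>>CC(C)[C@@H:2]1[S:8][O:6][CH2:5][C@H:3]1c1cccc(Cl)c1`

The two reactions shown share their class: either one, taken from left to right as drawn, is a 1,3-dipolar cycloaddition of a sulfine (a thiocarbonyl oxide) to an alkene.

The cyclopropyl member and the 3-chlorophenyl member start from the same sulfine: C2 carries an isopropyl group and is double-bonded to S8, and S8 carries O6, with a formal plus charge on S8 and a formal minus charge on O6. The partner on the left-hand side of each reaction is an alkene with the double bond C3-C5, where C5 is a bare methylene end and C3 carries the varied group. The right-hand side of each is one neutral molecule, a five-membered ring that runs C2, S8, O6, C5, C3 and back to C2.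

Two bonds form in both reactions: C2-C3 and O6-C5 are new on the right-hand side. C2-S8 drops to a single bond, and C3-C5 drops to a single bond. The two formal charges are gone.

The one group that is changed sits directly on C3, an atom whose bonds change. In the cyclopropyl member it is a three-membered carbon ring, joined to C3 through one of its carbons. In the 3-chlorophenyl member it is a benzene ring joined to C3 through one of its carbons, and the chlorine stands on a ring carbon with one ring carbon between it and the carbon joined to C3. On the left-hand side C3 is an alkene carbon; on the right-hand side it is a ring carbon bonded to C2 and C5.

Both reaction energies are defined alike: the difference between the separate, relaxed molecules of the two sides, with the left-hand side subtracted; structures are not part of the comparison: reactants and products are those optimised at B3LYP-D3(BJ)/def2-SVP for both levels; what is compared throughout is the electronic reaction energy in the gas phase; lower means more negative or less positive, and a lower member is named only where the two differ by more than 1.0 kcal/mol.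

At B3LYP-D3(BJ)/def2-SVP the cyclopropyl member shows a reaction energy of -43.5 kcal/mol, the 3-chlorophenyl member one of -42.4 kcal/mol, so that the cyclopropyl member lies 1.1 kcal/mol lower.

At B3LYP-D3(BJ)/def2-TZVP, -25.5 kcal/mol is computed as the reaction energy of the cyclopropyl member, -24.5 kcal/mol as that of the 3-chlorophenyl member: a difference of 1.0 kcal/mol, too close to call.

The 3-chlorophenyl member's reaction energy less the cyclopropyl member's equals the energy of an exchange on paper, in which the 3-chlorophenyl member's reaction runs forwards and the cyclopropyl member's backwards.

On going from B3LYP-D3(BJ)/def2-SVP to B3LYP-D3(BJ)/def2-TZVP the reaction energy of the cyclopropyl member shifts by +18.0 kcal/mol, the one of the 3-chlorophenyl member by +17.9 kcal/mol; the difference was +1.1 kcal/mol and becomes +1.0 kcal/mol: a change of 0.1 kcal/mol.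

For 480 pairs from 376 reactions of the class, 0.6 kcal/mol is the median size of a difference's change, 18.3 kcal/mol that of a reaction energy's shift; in eight pairs out of ten the change is 1.5 kcal/mol or less; of 374 pairs with a lower member at B3LYP-D3(BJ)/def2-SVP, that member is still the lower at B3LYP-D3(BJ)/def2-TZVP in 329, the other one in 2, and the call is too close in 43; this pair was itself counted.

Looking ahead to the next pair of this class, take the difference at B3LYP-D3(BJ)/def2-TZVP to be its value at B3LYP-D3(BJ)/def2-SVP: within 1.5 kcal/mol of that value eight times out of ten; the lower member stays the lower in 329 of 374 pairs that can be ranked; one reaction energy alone shifts by 18.3 kcal/mol in the median, at least double the 0.6 kcal/mol of a difference; agreement between the two settings is counted; the accuracy of either level is a separate matter.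

In this pair the difference changes by 0.1 kcal/mol, within the rule's 1.5 kcal/mol; at B3LYP-D3(BJ)/def2-SVP the lower reaction energy belongs to the cyclopropyl member; at B3LYP-D3(BJ)/def2-TZVP the call is too close.

How often such an estimate holds was counted on some computed cases of the class; for further cases it may hold less often.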